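Which bonds have to be made and broken in `CC[C:6]#[N+:9][CH2-:5].CCS[CH:1]=[CH2:7]>>CCS[C@H:1]1[C:6](CC)=[N:9][CH2:5][CH2:7]1`, and how far does the barrier of this step depend on the kind of calculation behind it?

As drawn, from left to right, this step is a 1,3-dipolar cycloaddition of a nitrile ylide to an alkene. Two bonds have to be made: C6-C1 forms and C5-C7 forms. As drawn, none breaks outright, and C1-C7 drops to a single bond from the double bond of the alkene.

Now take the two molecules one at a time. The nitrile ylide `[CH2-:5][N+:9]#[C:6]CC` is an open chain whose reacting atoms run C6, N9, C5. C6 carries an ethyl group and stands in a triple bond to N9. N9 carries the positive formal charge, and C5, a methylene end with two hydrogens, carries the negative one. The new bonds go to C6 and C5, the two ends of this chain, with N9 between them.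

The alkene `[CH2:7]=[CH:1]SCC` is ethyl vinyl sulfide. C1 bears one hydrogen and a sulfur atom, and that sulfur carries an ethyl group. C7 is a terminal methylene with two hydrogens. The pairing as drawn joins the ethyl-bearing C6 to the sulfur-bearing C1, and the methylene C5 to the methylene C7.

What is new in the product `CCS[C@@H:1]1[CH2:7][CH2:5][N:9]=[C:6]1CC` is a five-membered ring of four carbons and one nitrogen, with the formal charges gone. C6 now bears its ethyl group and a double bond to N9, while C1 keeps its hydrogen and sulfur and is drawn as a stereocentre with one configuration.

Counted from the complex of the two partners: electronic energies, gas phase, geometries from B3LYP-D3(BJ)/def2-SVP throughout. The two molecules first bind to a complex that lies 7.5 kcal/mol below them at B3LYP-D3(BJ)/def2-SVP; from the separated molecules the saddle point stands at 1.3 kcal/mol: the barriers here count from the complex, where the climb starts. One caution: in a basis of this size each partner borrows the other's basis functions once the two are close, which lowers the complex and the transition state by a few kcal/mol against the separated molecules (basis-set superposition). Between B3LYP-D3(BJ)/def2-SVP and B3LYP-D3(BJ)/def2-TZVP this step's barrier moves by 0.0 kcal/mol: from 8.8 kcal/mol to 8.8 kcal/mol. In its class, 193 steps computed alike, the same change comes to +0.3 kcal/mol in the median and to between -0.3 kcal/mol and +0.7 kcal/mol in eight of ten: this step lies inside that span. The class's median move, +0.3 kcal/mol, is small: what counts on a next step of this class computed alike is the allowance: the barrier at B3LYP-D3(BJ)/def2-SVP with the median added came within 0.6 kcal/mol of the barrier at B3LYP-D3(BJ)/def2-TZVP in eight of ten or more of these steps. For this step too the sum came within the allowance: 9.1 kcal/mol, 0.3 kcal/mol from its barrier at B3LYP-D3(BJ)/def2-TZVP; with nothing added the two barriers lie 0.0 kcal/mol apart; this step is itself among the 193 steps counted.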